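`CO/[CH:2]=[CH:1]\[CH2:3][O:8][CH:4]=[CH2:5]>>CO[C@H:2]([CH2:5][CH:4]=[O:8])[CH:1]=[CH2:3]`

`C[Si](C)(C)/[CH:2]=[CH:1]\[CH2:3][O:8][CH:4]=[CH2:5]>>C[Si](C)(C)[C@@H:2]([CH2:5][CH:4]=[O:8])[CH:1]=[CH2:3]`

One class holds both reactions shown: taken from left to right as drawn, either one is a Claisen-type [3,3]-sigmatropic rearrangement of an allyl vinyl or allyl aryl ether, sulfide or amine.

Both members share one chain of six labelled atoms, running C2, C1, C3, O8, C4, C5, and one set of bond changes along it. On the left-hand side of each reaction stands an ether: O8 links the methylene carbon C3 to C4, C3 is bonded to C1, C1-C2 is a double bond, and C5-C4 is a double bond with C5 as its methylene end. On the right-hand side stands an aldehyde with C4 as its carbonyl carbon, and C1 and C3 form a terminal alkene; C2 carries that alkene and the methylene carbon C5, which is bonded to C4. The new bond is C5-C2, which forms; O8-C3 is the bond that breaks. C4-O8 rises to a double bond and C3-C1 rises to a double bond, while C5-C4 drops to a single bond and C1-C2 drops to a single bond. The one group that is changed sits on C2: a methoxy group in the methoxy member, bonded through its oxygen, and a trimethylsilyl group in the trimethylsilyl member, bonded through its silicon. On both sides of each reaction the group stands directly on an atom whose bonds change.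

The level B3LYP-D3(BJ)/def2-SVP and electronic energy are common to the four reaction energies; either member's reaction energy is a difference between the reactant and the product, each at its lowest located minimum: right-hand side less left-hand side; the structures of reactants and products were optimised once, in the gas phase, and both media use them; a difference of 1.0 kcal/mol or less is too close to call; above that, the lower reaction energy is the more negative or less positive one.

The methoxy member has a reaction energy of -11.9 kcal/mol in the gas phase, the trimethylsilyl member one of -18.5 kcal/mol; the difference comes to 6.6 kcal/mol, and the lower value belongs to the trimethylsilyl member.

The reaction energies in a conductor-like polarizable continuum model of acetonitrile are -12.6 kcal/mol (the methoxy member) and -19.2 kcal/mol (the trimethylsilyl member); the trimethylsilyl member's reaction energy is the lower of the two, by 6.6 kcal/mol.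

The difference, the trimethylsilyl member's reaction energy less the methoxy member's, is what a formal exchange would cost or give: the trimethylsilyl member's reaction forwards together with the methoxy member's backwards.

The step from the gas phase to the conductor-like model of acetonitrile changes the reaction energy of the methoxy member by -0.7 kcal/mol and that of the trimethylsilyl member by -0.7 kcal/mol; the difference is -6.6 kcal/mol both times: unchanged to the tenth.

The count for this class covers 1,477 pairs built from 1,515 reactions: the median shift of a reaction energy is 1.1 kcal/mol in size, the median change of a difference 0.5 kcal/mol; eight in ten differences change by 1.1 kcal/mol or less; 1,083 pairs can be ranked in the gas phase, and in the conductor-like model of acetonitrile the ranking is unchanged in 952, reversed in none and lost, as too close, in 131; this pair is part of that count.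

Looking ahead to the next pair of this class, the difference in the gas phase is kept as the estimate in the conductor-like model of acetonitrile, with 1.1 kcal/mol either way covering eight cases out of ten; of the 1,083 ranked pairs the ranking survives in 952; for a single reaction energy the median shift is 1.1 kcal/mol, two times the difference's 0.5 kcal/mol or more; whether the continuum model is right in itself, these counts do not say.

The rule holds exactly here: the difference is the same to the tenth at both settings; the trimethylsilyl member stays the lower member, in the gas phase and in the conductor-like model of acetonitrile.

How often such an estimate holds was counted on some computed cases of the class; for further cases it may hold less often.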